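`C[S@@:7](=[O:8])[C:3](C)(CCC(F)(F)F)[CH3:1]`

The bonds to track are H1-O8, H1-C1 and C3-S7, in `C[S@@:7](=[O:8])[C:3](C)(CCC(F)(F)F)[CH3:1]>>C[S:7][OH:8].C[C:3](CCC(F)(F)F)=[CH2:1]`. The step drawn here, read from left to right, is a sulfoxide syn elimination. The reactant is a sulfoxide: S7 carries a methyl group, the oxygen O8 and the carbon C3, and it is a stereocentre as drawn. C3 bears three carbon substituents: the methyl carbon C1, which holds H1, a second methyl group, and a chain of two methylene groups ending in a trifluoromethyl group. H1 passes from C1 to O8: H1-C1 breaks and H1-O8 forms. C3-S7 breaks in the same step, and the one molecule becomes two. One product is a sulfenic acid, where S7-O8 drops to a single bond, S7 bears a methyl group and O8, and O8 carries the former H1. The other is an alkene: C1-C3 rises to a double bond, C1 is a methylene end, and C3 bears a methyl group and the chain with the trifluoromethyl group. Neither product has a stereocentre as drawn. The level is B3LYP-D3(BJ)/def2-SVP throughout, and the kind of energy is electronic; a solvent model enters by single points alone, on the geometries optimised in the gas phase; a barrier is counted from the reactant at its lowest located minimum. This step's barrier is 22.6 kcal/mol in the gas phase and 24.1 kcal/mol in a conductor-like polarizable continuum model of acetonitrile, a shift of +1.5 kcal/mol with the change of medium. Among the steps counted for the class, 127 in all, the median of the shifts is +2.0 kcal/mol, and +0.8 kcal/mol to +3.0 kcal/mol is the span of eight in ten; this step, itself counted, lies within that span. As for a further step of this class, the barrier in the conductor-like model of acetonitrile is estimated as the one in the gas phase plus 2.0 kcal/mol, the margin being 1.2 kcal/mol, the span's greatest distance from the median; the margin tells how well the one medium's barrier can stand in for the other's, nothing on the continuum model's accuracy; the margin of this class is larger than half of its median shift (1.2 kcal/mol against 2.0 kcal/mol): in eight of ten counted steps the barrier shifts the same way, by +0.8 kcal/mol at one end and +3.0 kcal/mol at the other, so the class gives the direction and not the size. For the step at hand, 22.6 kcal/mol plus 2.0 kcal/mol gives 24.6 kcal/mol; the calculation in the conductor-like model of acetonitrile gives 24.1 kcal/mol; the gap, 0.5 kcal/mol, lies inside the margin; the barrier in the gas phase, left as it is, lies 1.5 kcal/mol from the value computed in the conductor-like model of acetonitrile. On the same geometries the more reliable ωB97M-V/def2-TZVP gives this step a gas-phase barrier of 34.5 kcal/mol.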